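Study note on one step, drawn with its labels: `O1[C@]([C:6]([O-:4])=O)(C)OC[C@H](CCCCc2nc(-c3ccccc3)oc2C)C1.C(=C)[CH2:1][Br:3]>>[C@]1(C)(OC[C@H](CCCCc2c(oc(n2)-c2ccccc2)C)CO1)[C:6](=O)[O:4][CH2:1]C=C.[Br-:3]`.

The forecaster's first thought on seeing these structures was that the carboxylate would be a strong nucleophile. It reasoned that bromide would be the far more stable anion. It expected a clearly exothermic step, which should favor an early transition state. The forecaster argued that the vinyl group next to C1 should lower the barrier somewhat by overlapping with the orbital developing there. It reasoned that the two ketal oxygens should make the carboxylate slightly less nucleophilic. It assumed that some stabilization of the charge would be given up as the oxygen aligned for attack. It judged that the distant chain should have little effect. The forecaster judged its barrier from these opposing effects. It reasoned that an early transition state would leave C1-Br3 moderately stretched from its usual length. It expected the forming O4-C1 bond to be long compared with a normal ester single bond.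

Now to the calculation, beginning with the drawing. The substrate is the carboxylate and the allyl bromide is its partner. O4 sits on C6, and C1 bears Br3. The change drawn is a halide displacement at carbon by a carboxylate. O4-C1 forms and C1-Br3 breaks.

Both geometries and energies stem from a neural network potential named OrbMol v2. Numbers mean gas-phase electronic energy, counted from the complex of both partners, unless said otherwise.

How high is the step? The calculation arrives at a 12.7 kcal/mol barrier. The blind guess of 11.0 kcal/mol for the barrier lies 1.7 kcal/mol under the calculated value. The path was traced from a single initial conformer.

Next, the saddle point itself. GFN2-xTB provided charges and Wiberg bond orders. The two bonds that change partners show an O4-C1 bond order of 0.27 at the saddle point and a C1-Br3 bond order of 0.49. On the carboxylate side, the computed structure has a C6-O4 bond order of 1.41. As for the two partners, the substrate has given up charge at the saddle point, and the allyl bromide has taken up charge at the saddle point.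

Then the lengths, bond by bond. For the bond to bromine, the optimised structures give C1-Br3 of length 1.99 Å at the path's start, against C1-Br3 at 2.45 Å in the transition structure. The guess of 2.32 Å for C1-Br3 is 0.13 Å shorter than the calculated value. For the new bond to oxygen, the computed geometries give O4-C1 of length 1.44 Å at the end of the path, against O4-C1 at 2.09 Å in the transition structure. The forecast of 2.08 Å for O4-C1 is 0.01 Å shorter than the calculated value. The potential was trained to match ωB97M-V in def2-TZVPD.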